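How high is the barrier to the one new bond in this step? The structures have to come before that number, and here they are: `C(N(c1cc(c(N(C[CH:5]=[CH2:4])C([C@](O)(C(F)(F)F)C)=O)[c:8]c1)Cl)S(=O)(c1ccccc1Cl)=O)C1CC1>>[CH2:4]1[CH:5]CN(C([C@](C)(O)C(F)(F)F)=O)c2c(Cl)cc(c[c:8]21)N(S(=O)(c1c(Cl)cccc1)=O)CC1CC1`. The step is a closure of a six-membered ring by an aryl radical onto an allyl group.

What exactly has to change? C8 is the aryl carbon that bears the unpaired electron, and it stands ortho to the ring carbon carrying the amide nitrogen. That same nitrogen carries the allyl group, in which C5 is the inner alkene carbon and C4 the terminal methylene. One bond forms, C4-C8, and no bond breaks. C4-C5 becomes single, and the product has its unpaired electron on C5.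

Which groups stand close by? The other ortho position of the aryl ring bears chlorine, and the para position bears a sulfonamide nitrogen. The amide carbonyl is attached to a carbon with methyl, hydroxyl and trifluoromethyl groups.

What does the saddle point look like, then? The transition state shows C4-C8 of length 2.31 Å in the transition structure, alongside a C4-C5 distance of 1.35 Å in the transition state. A sceptic asks for the references for these lengths. The reactant has a C4-C5 distance of 1.32 Å at the reactant end. The product has a C4-C8 length of 1.51 Å in the path's last minimum, alongside a C4-C5 distance of 1.50 Å at the path's end.

Only now do energies have a place: gas-phase free energy (low modes after Grimme, at 298 K and 1 atm) is meant, measured from the starting minimum. Both energies and geometries were computed with OrbMol v2, which is a neural network potential. What does the closure cost? The calculation finds a 6.1 kcal/mol barrier. And where does the step finish? The closure comes with a -34.9 kcal/mol reaction energy, from start to end of the path. The path began from one initial conformer. The potential stands in for ωB97M-V with def2-TZVPD.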